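The bonds to be made in `O=[C:9]=[C:1](F)F.CC(C)C(C)(C)[C:4]#[CH:7]>>CC(C)C(C)(C)[C:4]1=[CH:7][C:1](F)(F)[C:9]1=O` are C1-C7 and C9-C4. Both are new, and the drawing shows what has to give way for them: C1-C9 drops to a single bond, and the triple bond C4-C7 becomes a double bond. The product carries a four-membered ring, with the two fluorines and the carbonyl group on adjacent ring atoms.

The chloro member takes the same partner `O=C=C(F)F` and replaces the alkyne `[CH:7]#[C:4]C(C)(C)C(C)C` of the isopropyl member by `[CH:7]#[C:4]C(C)(C)Cl`. The exchange lies on the carbon bonded to C4, which carries two methyl groups in both members and, besides them, an isopropyl group in one and a chlorine atom in the other. That carbon makes and breaks no bond in the reaction; it stands next to the reacting atom C4.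

What does this exchange do to the barrier? At the transition state, how far has each new bond come in each member, and what charge sits on the reacting atoms? Where does the step end?

The setting, unless another is named: electronic energy, ωB97M-V/def2-TZVP//B3LYP-D3(BJ)/def2-SVP, the gas phase, with a barrier measured from the separated molecules. For the barrier, the calculation finds that from the chloro member to the isopropyl member the barrier in electronic energy above the separated molecules at ωB97M-V/def2-TZVP//B3LYP-D3(BJ)/def2-SVP in the gas phase goes down by 1.6 kcal/mol, from 7.4 kcal/mol to 5.8 kcal/mol.

By bond order is meant the Wiberg bond order in the IAO basis, by charge the IAO charge, at B3LYP-D3(BJ)/def2-SVP. The transition state is early in both members. The exchanged group stands next to C4. The bond to ask about next is C9-C4, the new bond at that atom, set against C1-C7. At the transition state of the chloro member, C9-C4 is further along than C1-C7, and at the transition state of the isopropyl member, C1-C7 is less advanced than C9-C4. Across the pair, the two members are about the same in the share of its change in bond order that C1-C7 has made, the share of its change in bond order that C9-C4 has made, the charge on C1, the charge on C9 and the charge on C4, all at the transition state.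

One reacting atom stays to look at: C7, the alkyne carbon that bears hydrogen. The charge on C7 at the transition state of the chloro member, -0.12 e, is more positive than that at the transition state of the isopropyl member, -0.15 e.

The step ends in the ring product, and in the calculation the reaction energy in electronic energy between the separate, relaxed molecules of the two sides at ωB97M-V/def2-TZVP//B3LYP-D3(BJ)/def2-SVP in the gas phase for the chloro member, -76.1 kcal/mol, is lower than that for the isopropyl member, -74.2 kcal/mol. Turning to the energies of the optimisation itself, the barrier in electronic energy above the separated molecules at B3LYP-D3(BJ)/def2-SVP in the gas phase for the isopropyl member, 1.4 kcal/mol, is lower than that for the chloro member, 3.0 kcal/mol.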